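A: Start with the ring of atoms in which the bonds change, in `COc1cccc([C@H:4]([C:1]#[CH:2])[O:3][CH:6]=[CH2:5])c1>>COc1cccc([CH:4]=[C:1]=[CH:2][CH2:5][CH:6]=[O:3])c1`: at the transition state C4, O3, C6, C5, C2 and C1 stand in a ring of six.

B: Walk me round the reactant. What is bonded to what?

A: C4 is the one saturated carbon of the chain. It carries one hydrogen, the aryl group with its methoxy group in the meta position, the alkyne through C1, and O3. O3 links C4 to the vinyl group, where C6 is the inner carbon and C5 the methylene end. The alkyne ends in C2, which bears one hydrogen.

B: So the chain runs C5, C6, O3, C4, C1, C2. Which new bond joins it up?

A: The two ends of that chain meet: C5-C2 forms.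

B: And what gives way?

A: O3-C4 breaks, and that is the middle bond of the chain.

B: Then the remaining bonds of the chain have to adjust. Take them one by one.

A: C6-O3 rises to a double bond, which makes C6 an aldehyde carbon. C5-C6 drops to a single bond. C4-C1 rises to a double bond, and C1-C2 goes from triple to double.

B: What does that leave us with?

A: The product is `COc1cccc([CH:4]=[C:1]=[CH:2][CH2:5][CH:6]=[O:3])c1`, an isomer of the reactant. C4, C1 and C2 now make up an allene with the aryl group on C4, and C2 is tied through the methylene carbon C5 to the aldehyde carbon C6.

B: How high is the pass between those two structures?

A: Energies are electronic, at B3LYP-D3(BJ)/def2-SVP; the barrier is counted from the minimum at the reactant end of the path; each number in a solvent rests on single points at the gas-phase geometries and is set against the gas phase; 0.5 kcal/mol or less counts as about the same. The calculation gives this rearrangement a barrier of 22.8 kcal/mol in the gas phase.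

B: Acetonitrile lowers the barrier by 0.8 kcal/mol in the conductor-like model and lowers it by 1.0 kcal/mol in SMD.

A: Toluene lowers the barrier by 0.4 kcal/mol in the conductor-like model and lowers it by 0.9 kcal/mol in SMD: the first counts as about the same as in the gas phase.

B: Acetonitrile and toluene leave the barrier about where the other does, 0.4 kcal/mol apart, both in the conductor-like model.

A: The charges are IAO charges.

B: The labelled atoms are C4, C1 and C2 of the carbon end of the chain and O3, C6 and C5 of the vinyl ether end; at them C5-C2 forms, O3-C4 breaks, C6-O3 and C4-C1 rise to double bonds, C5-C6 drops to a single bond and C1-C2 goes from triple to double.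

A: At the transition state the labelled atoms bear about as much charge, signs aside, as at the reactant end of the path. Of every 100 steps computed alike whose labelled atoms bear about as much charge, signs aside, at the transition state, acetonitrile in the conductor-like model lowers the barrier in 51, leaves it about the same in 33 and raises it in 16: this step is one of the 51 with the lower barrier; in SMD acetonitrile lowers this step's barrier.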